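Which bonds have to be made and broken in `CC(C)(C)/[CH:2]=[CH:5]\[CH2:4][N:7]=[N+:9]=[N-:8]>>CC(C)(C)[C@H:2]([CH:5]=[CH2:4])[N:8]=[N+:9]=[N-:7]`?

The step drawn here, read from left to right, is a [3,3]-sigmatropic shift of an allylic azide (Winstein rearrangement).

N8-C2 forms and N7-C4 breaks. In the same step, C4-C5 rises to a double bond and C5-C2 drops to a single bond.

What sits at these atoms in the reactant? The reactant is an open chain. C2 bears a tert-butyl group and one hydrogen, and C5 bears one hydrogen. The double bond between them is drawn cis, with the tert-butyl group and C4 on the same side. C4 is a methylene carbon joined to C5 and N7.

How is the azide chain arranged? Its three nitrogens run N7, N9, N8. N7 is the one attached to carbon, N9 has the positive formal charge and N8 has the negative one.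

What is new in the product? C2 is a stereocentre bearing the tert-butyl group, one hydrogen, C5 and N8. C4 is the methylene end of a vinyl group, and N7 is the terminal nitrogen, with the negative formal charge.

The two barriers told here count from the reactant at its lowest located minimum; in this class one molecule passes through the saddle point; all at B3LYP-D3(BJ)/def2-SVP in the gas phase, the geometries and harmonic frequencies too.

The energy that vibrations keep at absolute zero, the zero-point energy, differs between starting point and saddle point: that difference is added to the electronic barrier.

A correction of -1.4 kcal/mol leads from this step's barrier of 24.3 kcal/mol in electronic energy to 22.9 kcal/mol with zero-point energy.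

Counted over 71 of the class's steps, the correction has a median of -1.4 kcal/mol; the middle four fifths reach from -1.6 kcal/mol to -1.1 kcal/mol; the step told here lies inside that range.

For a further step of the class: its electronic barrier less 1.4 kcal/mol, margin 0.3 kcal/mol: enough in at least four of five counted steps.

Here: 24.3 kcal/mol less 1.4 kcal/mol leaves 22.9 kcal/mol, against 22.9 kcal/mol computed: 0.0 kcal/mol apart, inside the margin.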